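The forecaster could see two drawn molecules, the product and the bonds that change. It could see no energy, no distance and no bond order. The whole step reads `CC(=O)[CH:8]=[N+:3]=[N-:1].CS/[CH:6]=[CH:5]/C>>CS[C@H:6]1[C@H:8](C(C)=O)[N:3]=[N:1][C@@H:5]1C`, and partner A is `CC(=O)[CH:8]=[N+:3]=[N-:1]`, which bears N1, N3 and C8, and partner B is `C/[CH:5]=[CH:6]/SC`, which bears C5 and C6.

What do the drawings alone say? In partner A the carbon C8 carries an acetyl group and is joined to N3, which is joined to the terminal N1. In partner B the carbon C6 carries a methylthio group and C5 carries a methyl group. C8-C6 forms and N1-C5 forms, so a ring closes that holds C8, N3, N1, C5 and C6. In the product, `CS[C@@H]1[C@@H](C)N=N[C@H]1C(C)=O`, the acetyl, methylthio and methyl groups sit on three neighbouring ring carbons.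

How would the two partners meet? The forecaster reasoned that the acetyl group pulls electron density out of the diazo unit and makes N1 its more electrophilic end. It reasoned that the methylthio group pushes density into the alkene and makes C5 the more nucleophilic carbon. The forecaster concluded that the best pairing of the two partners runs along N1-C5. That bond was therefore expected to be the shorter of the two at the saddle point, and C8-C6 was expected to be noticeably longer.

How high would the climb be? The forecaster judged the pairing of the two partners to be a favourable one. It thought that the substituents around the closing ring would add some cost. The barrier should thus be moderate in its view.

Where on the path would the saddle point lie? The forecaster pictured both new bonds as still long and the ring as not yet puckered. It concluded that the transition state would be central.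

Now to the optimised saddle point, where the reacting atoms form a ring of five atoms, with the acetyl carbonyl group in the s-trans arrangement relative to the reacting C8-N3 double bond. It has a single imaginary frequency of 465i cm-1. The carbon-carbon contact comes out as a C8-C6 distance of 2.27 Å at the transition state. The forecast of 2.42 Å for C8-C6 was 0.15 Å too long, which counts as a hit.

The other contact is the one between nitrogen and carbon. Here the geometry shows an N1-C5 distance of 2.13 Å. For this second distance, the forecast of 2.18 Å for N1-C5 was 0.05 Å too long, which counts as a hit.

What does the climb cost? A convention is needed for that: what follows is electronic energy at ωB97M-V/def2-TZVP on geometries from B3LYP-D3(BJ)/def2-SVP in the gas phase wherever nothing else is named, with each barrier counted from the separated molecules. At the level of the geometry itself the calculation finds a 14.3 kcal/mol barrier in electronic energy above the separated molecules at B3LYP-D3(BJ)/def2-SVP in the gas phase. The split of this number into its parts is as follows: the 25.9 kcal/mol of electronic energy to distort partner A, the 9.6 kcal/mol of electronic energy to distort partner B and the electronic interaction energy of -21.2 kcal/mol between them add up to the barrier of 14.3 kcal/mol in electronic energy above the separated molecules at B3LYP-D3(BJ)/def2-SVP in the gas phase. With the refined energies the step has a 19.6 kcal/mol barrier in electronic energy above the separated molecules at ωB97M-V/def2-TZVP//B3LYP-D3(BJ)/def2-SVP in the gas phase. On the height, the blind forecast of 17.5 kcal/mol for the barrier in electronic energy above the separated molecules at ωB97M-V/def2-TZVP//B3LYP-D3(BJ)/def2-SVP in the gas phase was 2.1 kcal/mol too low.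

Where does the step end? The ring closure comes with a -33.4 kcal/mol reaction energy in electronic energy between the separate, relaxed molecules of the two sides at ωB97M-V/def2-TZVP//B3LYP-D3(BJ)/def2-SVP in the gas phase.

How far have the bonds come at the saddle point? One more convention belongs here: charges are IAO charges and bond orders are Wiberg bond orders in the IAO basis, at B3LYP-D3(BJ)/def2-SVP. For the carbon-carbon bond, C8-C6 has covered 34% of the way to its product bond order at the transition state, and for the other, N1-C5 has covered 39% of the way to its product bond order. Over the pair, the two forming bonds have made 37% of their change in bond order on average. Concerning the place of the saddle point on the path, the blind forecast that the transition state would be central does not hold: this is an early transition state.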